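`C[C:1]#[N+:5][CH2-:9].COC(OC)/[CH:8]=[CH:3]/C>>COC(OC)[C@@H:8]1[CH2:9][N:5]=[C:1](C)[C@H:3]1C`

`C[C:1]#[N+:5][CH2-:9].C/[CH:3]=[CH:8]/CC#N>>C[C:1]1=[N:5][CH2:9][C@@H:8](CC#N)[C@@H:3]1C`

The two reactions drawn here belong to one class: read from left to right, each is a 1,3-dipolar cycloaddition of a nitrile ylide to an alkene.

The single change between the two structures is the group on C8. The dimethoxymethyl member has there a carbon bearing two methoxy groups and one hydrogen; the cyanomethyl member has a methylene bearing a cyano group. The nitrile ylide is the same in both members: C1 bears a methyl group and is triply bonded to N5, which carries the formal positive charge, and N5 is joined to the methylene carbon C9, which carries the formal negative charge. The alkene partner has its double bond between C3, which bears a methyl group, and C8. Two bonds form, C1-C3 and C9-C8, and none breaks as drawn; C3-C8 drops to a single bond. The varied group sits directly on C8, a reacting atom that gains a bond, and its own atoms take no part in the drawn bond changes. Each product is a five-membered ring of one nitrogen and four carbons. In that ring N5 is doubly bonded to C1 and singly bonded to C9, methyl groups stand on C1 and C3, and the varied group stands on C8. C3 and C8 are drawn as stereocentres.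

Which barrier is the lower is said only for gaps over 1.0 kcal/mol; one set of geometries, from B3LYP-D3(BJ)/def2-SVP, serves both levels; both members' barriers are counted from the separated molecules; the kind of energy and the medium stay the same throughout: electronic energy, in the gas phase.

At B3LYP-D3(BJ)/def2-SVP the calculation gives 3.2 kcal/mol for the dimethoxymethyl member and 2.7 kcal/mol for the cyanomethyl member; at 0.5 kcal/mol apart the two are too close to call.

At B3LYP-D3(BJ)/def2-TZVP the barrier is 6.0 kcal/mol for the dimethoxymethyl member and 4.7 kcal/mol for the cyanomethyl member; the gap is 1.3 kcal/mol, and the lower barrier is the cyanomethyl member's.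

The change from B3LYP-D3(BJ)/def2-SVP to B3LYP-D3(BJ)/def2-TZVP moves the dimethoxymethyl member's barrier by +2.8 kcal/mol and the cyanomethyl member's by +2.0 kcal/mol; the cyanomethyl member's barrier less the dimethoxymethyl member's makes a gap of -0.5 kcal/mol before the change and of -1.3 kcal/mol after, a move of 0.8 kcal/mol.

Among 128 counted pairs that 130 reactions of the class form, the sizes of the moves have these medians: 2.0 kcal/mol for a barrier, 0.2 kcal/mol for a gap; for eight of ten gaps the move is 0.5 kcal/mol or less; of the 94 pairs with a called gap at B3LYP-D3(BJ)/def2-SVP the order is the same at B3LYP-D3(BJ)/def2-TZVP for 92, the other way round for none and too close to call for 2; this pair is one of those counted.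

Turning to a further pair of the class, the gap at B3LYP-D3(BJ)/def2-TZVP is estimated as the gap at B3LYP-D3(BJ)/def2-SVP, plus or minus 0.5 kcal/mol in eight cases of ten; a single barrier is another matter: its median move, 2.0 kcal/mol, is at least twice the gap's, 0.2 kcal/mol; the 0.5 kcal/mol comes from the spread of the gaps' moves and says nothing of the error of either level.

This pair's own move of the gap, 0.8 kcal/mol, lies beyond the 0.5 kcal/mol that covers eight cases of ten; and an order that cannot be called at B3LYP-D3(BJ)/def2-SVP is called at B3LYP-D3(BJ)/def2-TZVP: the lower barrier is the cyanomethyl member's.

How often such an estimate holds was counted on some computed cases of the class; for further cases it may hold less often.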